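Only the drawn structures, the bonds that change, the level and the medium lay before the forecaster; no number of the calculation was in view. The step as drawn is `Brc1ccc([S@@:7]([CH2:9][CH:6]=[CH2:4])=[O:1])cc1>>Brc1ccc([S:7][O:1][CH2:4][CH:6]=[CH2:9])cc1`. As drawn, from left to right, this step is a [2,3]-sigmatropic rearrangement of an allylic sulfoxide or selenoxide (the Mislow-Evans type). On the left, the sulfur S7 carries three groups: the oxygen O1, the para-bromophenyl ring and a three-carbon allyl chain bound through C9. That chain runs from C9 through C6 to the terminal C4, and C4 and C6 share the double bond. On the right, O1 stands between S7 and C4, and S7 keeps the ring. The new bond C4-O1 forms and C9-S7 breaks. C4-C6 drops to a single bond, C6-C9 rises to a double bond, and S7-O1 drops to a single bond.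

From these structures alone, the forecaster pictured one cyclic shift of electrons through the reacting atoms. The forecaster reasoned that the para bromine would mainly be a spectator, since its effects on the oxygen and on the bond to be broken should largely offset. The forecaster judged that the unsubstituted alkene end would offer neither stabilisation nor hindrance at C4. The barrier should then be that of a plain allyl sulfoxide, with a cost in free energy for freezing the allyl rotation. The forecaster concluded that the cyclic and charge-balanced shift would keep the transition state central, with the two partial bonds comparable in degree. The forming C4-O1 bond should be stretched well beyond a normal single bond. The breaking C9-S7 bond should be the longer of the two at the transition state, since it would start from a longer equilibrium length and would be the softer bond.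

The optimised structures supply the lengths, beginning with the bond that breaks. For this bond the path has C9-S7 measuring 1.90 Å at the reactant end of the path and C9-S7 measuring 2.49 Å at the transition state. The forecast of 2.40 Å for C9-S7 proved 0.09 Å too short, which counts as a hit. On the forming side, the path has C4-O1 measuring 1.44 Å at the product end of the path and C4-O1 measuring 2.11 Å at the transition state. The forecast of 2.05 Å for C4-O1 proved 0.06 Å too short, which counts as a hit.

By bond order is meant the Wiberg bond order in the IAO basis, by charge the IAO charge, at B3LYP-D3(BJ)/def2-SVP. The saddle point has a C4-O1 bond order of 0.34 at the transition state and a C9-S7 bond order of 0.33. Along the allyl chain it has a C6-C9 bond order of 1.47 and a C4-C6 bond order of 1.48, and the sulfur-oxygen link shows an S7-O1 bond order of 1.17. C4-O1 stands at 34% of its change in bond order, and C9-S7 stands at 58% of its change in bond order. On average the two forming and breaking bonds stand at 46% of their change in bond order. The blind forecast that the transition state would be central holds: this is a central transition state. The path has a single stage. C9-S7 is further along than C4-O1 at the transition state. The saddle point comes with a single imaginary frequency of 258i cm-1. Of the stretching of the two forming and breaking bonds in the imaginary mode, C4-O1 makes up 70%.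

The charges come next. The sulfur atom has a charge of 1.03 e on S7 at the reactant end of the path and a charge of 0.70 e on S7 at the transition state. The oxygen atom has a charge of -0.86 e on O1 at the reactant end of the path and a charge of -0.70 e on O1 at the transition state. The terminal alkene carbon has a charge of -0.27 e on C4 at the reactant end of the path and a charge of -0.17 e on C4 at the transition state. The end that leaves sulfur has a charge of -0.37 e on C9 at the reactant end of the path and a charge of -0.27 e on C9 at the transition state.

That leaves the energy of the step. Unless something else is named, an energy here is a free energy (harmonic, 1 atm) at ωB97M-V/def2-TZVP on geometries from B3LYP-D3(BJ)/def2-SVP in the gas phase and a barrier is counted from the reactant at its lowest located minimum. The balance of the whole step is a reaction energy of 0.1 kcal/mol in free energy (harmonic, 1 atm) between the reactant and the product, each at its lowest located minimum at ωB97M-V/def2-TZVP//B3LYP-D3(BJ)/def2-SVP in the gas phase. For the climb to the saddle point the calculation delivers a barrier that comes to 23.8 kcal/mol in free energy (harmonic, 1 atm) above the reactant at its lowest located minimum at ωB97M-V/def2-TZVP//B3LYP-D3(BJ)/def2-SVP in the gas phase. The blind forecast of 26.0 kcal/mol for the barrier in free energy (harmonic, 1 atm) above the reactant at its lowest located minimum at ωB97M-V/def2-TZVP//B3LYP-D3(BJ)/def2-SVP in the gas phase proved 2.2 kcal/mol too high.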